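On both sides of this step every bond stays in place, and one drawing serves for start and end: `c12[CH2:2][N:3]([CH2:4]CCn1nc(C(Nc1ccccc1)=O)c2)[C:5]([c:6]1[cH:7]c(c(C)o1)C)=[O:1]`. The motion is a rotation around the bond from carbon to nitrogen of a tertiary amide. C5 carries O1 and joins C6 of a furan ring, where C6 stands between the ring oxygen and C7, and methyl groups occupy the far side of that ring. N3 carries C2 and C4, and both are methylene carbons of a seven-membered ring fused to a pyrazole. C2 links N3 directly to the pyrazole, while C4 opens a methylene chain that runs to a pyrazole nitrogen. That pyrazole also bears a phenyl amide group, remote from the turning bond. Both geometries and energies were computed with the neural network potential OrbMol v2. What turns, then, is the carbonyl with its furan against N3 with its whole ring, the ring tying C2 and C4 together.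

The drawing leaves several matters open. Which of C2 and C4 stands beside O1 in the form it leaves, and which in the form it reaches? Does N3 stay flat on the way? Does the furan keep still while the amide turns? How high is the climb, and where does it end?

In the form it leaves C4 stands on the side of O1, and in the form it reaches C2 does. In the form it leaves the torsion O1-C5-N3-C4 is about 5°, at the transition state 63°, in the form it reaches about 165°. The torsion angle O1-C5-N3-C2 reads -65° at the transition state, against about -155° in the form it leaves and about -10° in the form it reaches. At the transition state both groups on N3 lean toward O1, one on each face of the carbonyl plane. C5-N3 measures 1.44 Å in the transition state, against 1.37 Å in the form it leaves and 1.37 Å in the form it reaches. At the transition state C5-O1 reads 1.21 Å; it is 1.22 Å in the form it leaves and 1.22 Å in the form it reaches. The total of the bond angles around N3 moves from 358° through about 335° in the transition structure to 360°. Only one of the two ways over the top was calculated. C6-C5 turns as well on the way. The departure from flat about C6-C5 is about 25° in the form it leaves, about 0° in the transition structure and about 25° in the form it reaches. The potential was fitted to ωB97M-V/def2-TZVPD. The energies belong to these same three points. The scale is gas-phase electronic energy, from the first minimum. The step ends 2.5 kcal/mol above its start. The path crosses a saddle point 14.5 kcal/mol above the start, and the profile gives a barrier of 12.0 kcal/mol for the way back. The path began from a single initial conformer.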